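`FC(F)(F)[C:4]#[N+:2][O-:9].CC[C:8](C)=[CH2:5]`

Student: If a paper quotes a barrier for this cycloaddition, how far does that number depend on the level it was obtained at?

Tutor: Start with the bonds. C4-C8 forms and O9-C5 forms; these are the two new bonds, and no bond is broken outright. Look at the partners. One is `FC(F)(F)[C:4]#[N+:2][O-:9]`, in which C4 carries the trifluoromethyl group and is triply bonded to N2, and N2 holds O9 with its formal negative charge. The other is the alkene `CC[C:8](C)=[CH2:5]`, where C8 bears a methyl and an ethyl group and C5 is the methylene end. As the new bonds close, C4-N2 drops to a double bond and C8-C5 drops to a single bond. The result is `CC[C@@:8]1(C)[C:4](C(F)(F)F)=[N:2][O:9][CH2:5]1`, a five-membered ring as drawn, with C8 now a carbon bonded to four carbons. At the saddle point the reacting atoms form a ring of five atoms.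

How high is the climb to that saddle point, and how does the answer read at each level? One thing must be fixed beforehand: what follows is electronic energy at B3LYP-D3(BJ)/def2-SVP in the gas phase wherever nothing else is named, with each barrier counted from the separated molecules. The saddle point and the minima on both sides were optimised there, and every other level is a single point on those structures.

On its own geometries the calculation finds a barrier of 9.2 kcal/mol in electronic energy above the separated molecules at B3LYP-D3(BJ)/def2-SVP in the gas phase. For the overall change it gives a reaction energy of -48.9 kcal/mol in electronic energy between the separate, relaxed molecules of the two sides at B3LYP-D3(BJ)/def2-SVP in the gas phase.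

Now take the other levels by name, beginning with the one closest in name to the geometry's own. There the single points yield a barrier of 14.4 kcal/mol in electronic energy above the separated molecules at B3LYP/6-31G(d)//B3LYP-D3(BJ)/def2-SVP in the gas phase. Set against the starting value, in electronic energy in the gas phase, the change from B3LYP-D3(BJ)/def2-SVP to B3LYP/6-31G(d)//B3LYP-D3(BJ)/def2-SVP raises the barrier, counted from the separated molecules, by 5.2 kcal/mol.

Next come the two levels with the hybrid of Perdew, Burke and Ernzerhof. With the basis set of the geometries the step has a barrier of 10.2 kcal/mol in electronic energy above the separated molecules at PBE0-D3(BJ)/def2-SVP//B3LYP-D3(BJ)/def2-SVP in the gas phase. With the triple-zeta set, in electronic energy in the gas phase, the change from B3LYP-D3(BJ)/def2-SVP to PBE0-D3(BJ)/def2-TZVP//B3LYP-D3(BJ)/def2-SVP raises the barrier, counted from the separated molecules, by 4.0 kcal/mol.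

That leaves the Minnesota pair. What do they make of the same saddle point? One of them returns a barrier of 12.6 kcal/mol in electronic energy above the separated molecules at M06-2X/6-31G(d)//B3LYP-D3(BJ)/def2-SVP in the gas phase, and in electronic energy in the gas phase, the change from B3LYP-D3(BJ)/def2-SVP to M06-2X/6-31G(d)//B3LYP-D3(BJ)/def2-SVP raises the barrier, counted from the separated molecules, by 3.4 kcal/mol. Its reaction energy appears as a reaction energy of -60.5 kcal/mol in electronic energy between the separate, relaxed molecules of the two sides at M06-2X/6-31G(d)//B3LYP-D3(BJ)/def2-SVP in the gas phase. The other, with the triple-zeta set, comes out with a barrier of 17.6 kcal/mol in electronic energy above the separated molecules at M06-2X/def2-TZVP//B3LYP-D3(BJ)/def2-SVP in the gas phase. For this final entry, in electronic energy in the gas phase, the change from B3LYP-D3(BJ)/def2-SVP to M06-2X/def2-TZVP//B3LYP-D3(BJ)/def2-SVP raises the barrier, counted from the separated molecules, by 8.4 kcal/mol. Outside that comparison, ωB97M-V/def2-TZVP, which benchmarks usually find more accurate, gives this step a barrier of 14.7 kcal/mol and a reaction energy of -55.2 kcal/mol on the same geometries.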